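`O=[C:2](O)[NH2:6].C=[CH:8]C`

Which bonds have to be made and broken between C2, N6, C8 and H8 in `O=[C:2](O)[NH2:6].C=[CH:8]C>>C=[C:8](C)[NH2:6].O=[CH:2]O`? A carbon-hydrogen bond forms, a carbon-nitrogen bond forms, a carbon-hydrogen bond breaks and a carbon-nitrogen bond breaks: this step and the other members of its class, steps that start from two molecules, taken from a public data set and computed anew, share this pattern of bonds. The sorting looks at the changing bonds and at which of them share an atom, at nothing beyond in the molecules; the members hold up to 9 non-hydrogen atoms.

What are the two molecules? One is carbamic acid, `[NH2:6][C:2](=O)O`. Its one carbon, C2, carries a doubly bonded oxygen, a hydroxyl group and an amino group, whose nitrogen is N6. The other is propene, `C=[CH:8]C`. Its reacting carbon, C8, is the middle carbon of the chain; it has a double bond to the methylene end, a single bond to the methyl group, and the hydrogen H8.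

Which bonds are lost? C2-N6 breaks, and the amino group parts from the carbon that holds the two oxygens. C8-H8 breaks, and the middle carbon of propene parts from its one hydrogen.

Which atoms make up the ring at the saddle point? C2, N6, C8 and H8 are the ring of four atoms there, linked in that order, with H8 closing back onto C2.

What is new in the products? C8-N6 is a new bond: C8 now bears the amino group, and the molecule is an enamine, `C=[C:8](C)[NH2:6]`. H8-C2 is a new bond: C2 now bears the former H8, and the molecule is formic acid, `O=CO`.

In this class two molecules meet at the saddle point; its barriers here are measured from the separated molecules, at B3LYP-D3(BJ)/def2-SVP, on that level's own geometries and harmonic frequencies, each gas ideal at 1 atm, 298.15 K. A Gibbs free energy of activation adds to the electronic barrier the changes in zero-point energy, thermal enthalpy and, times minus the temperature, entropy. In free energy the barrier of this step reads 96.5 kcal/mol, in electronic energy 85.3 kcal/mol: they differ by the correction, +11.2 kcal/mol. Two molecules become one unit at the saddle point, so free motion turns into vibration: the entropy term alone comes to +13.4 kcal/mol. Over 60 counted steps of the class: a median correction of +11.3 kcal/mol, +8.1 kcal/mol to +12.3 kcal/mol for four in five; this step's correction lies inside that range. To estimate a further step of this class, add 11.3 kcal/mol to its electronic barrier and expect to be within 3.2 kcal/mol, as for at least four in five counted steps. For this step the sum is 96.6 kcal/mol, the computed barrier 96.5 kcal/mol: a gap of 0.1 kcal/mol, inside the margin.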